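`COC(OC)[C@@H:2]([C:7](C)=[O:6])[SiH:5](C)C`

The carbon C2 of `COC(OC)[C@@H:2]([C:7](C)=[O:6])[SiH:5](C)C` bears one hydrogen, the dimethylsilyl group on Si5, the carbonyl carbon C7 with its methyl group, and a dimethoxymethyl group. The partner `C[C:7](=[O:6])[C@H:2](c1ccccn1)[SiH:5](C)C` differs at one position: a 2-pyridyl group stands on C2 in place of the dimethoxymethyl group. The dimethoxymethyl group is joined to C2 through a carbon that bears two methoxy groups and one hydrogen. The 2-pyridyl group is joined through the ring carbon next to the ring nitrogen. The two reactions are `COC(OC)[C@@H:2]([C:7](C)=[O:6])[SiH:5](C)C>>COC(OC)/[CH:2]=[C:7](\C)[O:6][SiH:5](C)C` and `C[C:7](=[O:6])[C@H:2](c1ccccn1)[SiH:5](C)C>>C/[C:7]([O:6][SiH:5](C)C)=[CH:2]\c1ccccn1`. In each, Si5-O6 forms, Si5-C2 breaks, C2-C7 gains double-bond character and C7-O6 drops to a single bond. Silicon thus moves from carbon to the carbonyl oxygen, and the ketone becomes a silyl enol ether. The group that varies therefore sits on a reacting atom, the carbon that gives up silicon.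

The forecaster reasoned that C2 would take on negative charge as its bond to silicon loosened. It argued that anything stabilising a developing carbanion at C2 should ease the migration. The 2-pyridyl ring was expected to delocalise that charge onto its ring carbons and its nitrogen. The forecaster thought that the ring would also conjugate with the emerging double bond. The forecaster thought that the dimethoxymethyl group would withdraw electrons only through the sigma framework and would offer no pi conjugation. The forecaster concluded that the 2-pyridyl member would have the clearly lower barrier, by a margin that would reflect conjugative stabilisation against a purely inductive effect.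

The level is ωB97M-V/def2-TZVP//B3LYP-D3(BJ)/def2-SVP in the gas phase and the energies are given in electronic energy, unless something else is named; a barrier is counted from the reactant at its lowest located minimum. The blind forecast that the 2-pyridyl member would have the lower barrier holds: the barrier in electronic energy above the reactant at its lowest located minimum at ωB97M-V/def2-TZVP//B3LYP-D3(BJ)/def2-SVP in the gas phase for the dimethoxymethyl member, 30.3 kcal/mol, is higher than that for the 2-pyridyl member, 25.1 kcal/mol. As for the size of the gap, the blind forecast of 5.0 kcal/mol for the gap by which the 2-pyridyl member would lie below the other, both barriers taken in electronic energy above the reactant at its lowest located minimum at ωB97M-V/def2-TZVP//B3LYP-D3(BJ)/def2-SVP in the gas phase, came out 0.2 kcal/mol too small, which counts as a hit. In the calculation, the barrier in electronic energy above the reactant at its lowest located minimum at ωB97M-V/def2-TZVP//B3LYP-D3(BJ)/def2-SVP in the gas phase of the dimethoxymethyl member lies 5.2 kcal/mol above that of the 2-pyridyl member.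

The transition states come next. The varied group stands on C2. The bond to ask about next is Si5-C2, then Si5-O6 at the other side of the silicon. The bond orders are of Wiberg's kind, in the IAO basis and the charges are IAO charges, at B3LYP-D3(BJ)/def2-SVP. Across the pair, the two members are about the same in the share of its change in bond order that Si5-O6 has made, the share of its change in bond order that Si5-C2 has made, the charge on Si5, the charge on C2 and the charge on O6, all at the transition state. For the position along the path, the transition state is central in both members.

The step ends at `COC(/C=C(\C)O[SiH](C)C)OC` in one member and at `C/C(=C\c1ccccn1)O[SiH](C)C` in the other. Between these end points and their reactants, the reaction energy in electronic energy between the separate, relaxed molecules of the two sides at ωB97M-V/def2-TZVP//B3LYP-D3(BJ)/def2-SVP in the gas phase for the dimethoxymethyl member, -6.0 kcal/mol, is higher than that for the 2-pyridyl member, -9.3 kcal/mol. Finally, for the method that supplied the geometries, the barrier in electronic energy above the reactant at its lowest located minimum at B3LYP-D3(BJ)/def2-SVP in the gas phase for the 2-pyridyl member, 27.0 kcal/mol, is lower than that for the dimethoxymethyl member, 33.3 kcal/mol.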